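`[CH2:6]=[CH:4][CH:5]=[O:9].CCO[CH:8]=[CH2:3]`

Student: How high is the barrier for this ring closure, and how does the number differ from one level of theory to another?

Tutor: Begin with the bonds. C6-C3 forms and O9-C8 forms; these are the two new bonds, and nothing breaks outright. The partners are `[CH2:6]=[CH:4][CH:5]=[O:9]` and `CCO[CH:8]=[CH2:3]`. In the aldehyde partner, C6-C4 drops to a single bond, C5-O9 drops to a single bond, and C4-C5 rises to a double bond. In the ethoxy-bearing partner, C3-C8 drops to a single bond. The whole change reads `[CH2:6]=[CH:4][CH:5]=[O:9].CCO[CH:8]=[CH2:3]>>CCO[C@H:8]1[O:9][CH:5]=[CH:4][CH2:6][CH2:3]1`, and the product `CCO[C@@H:8]1[CH2:3][CH2:6][CH:4]=[CH:5][O:9]1` is drawn with a ring of six atoms in which the ethoxy group stands on C8, next to the ring oxygen O9.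

At the saddle point the reacting atoms form a ring of six atoms, and the arrangement is endo. That saddle point and the minima on both sides of it were optimised at B3LYP-D3(BJ)/def2-SVP; every other level you will meet below is a single point on those same geometries.

What is open, then? How high is the climb to the saddle point at the level of the geometries? What does the closed ring give back? And what does each further level make of the same structures?

A word on conventions before any energy: energies are given in electronic energy at B3LYP-D3(BJ)/def2-SVP in the gas phase, unless something else is named, and a barrier is counted from the separated molecules. For the climb, the calculation finds a barrier in electronic energy above the separated molecules at B3LYP-D3(BJ)/def2-SVP in the gas phase that comes to 10.7 kcal/mol. On the product side stands a reaction energy of -34.3 kcal/mol in electronic energy between the separate, relaxed molecules of the two sides at B3LYP-D3(BJ)/def2-SVP in the gas phase.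

Now keep the name of the method and exchange the basis set. The single points yield a barrier in electronic energy above the separated molecules at B3LYP-D3(BJ)/def2-TZVP//B3LYP-D3(BJ)/def2-SVP in the gas phase that comes to 15.0 kcal/mol. As for the shift, set against B3LYP-D3(BJ)/def2-SVP, B3LYP-D3(BJ)/def2-TZVP//B3LYP-D3(BJ)/def2-SVP raises the barrier, counted from the separated molecules, by 4.3 kcal/mol, both in electronic energy in the gas phase. The ring closure then comes with a reaction energy of -26.2 kcal/mol in electronic energy between the separate, relaxed molecules of the two sides at B3LYP-D3(BJ)/def2-TZVP//B3LYP-D3(BJ)/def2-SVP in the gas phase.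

Next come the two levels that carry the same range-separated name with two different basis sets. One of them has a barrier in electronic energy above the separated molecules at ωB97X-D/6-311+G(d,p)//B3LYP-D3(BJ)/def2-SVP in the gas phase that comes to 16.8 kcal/mol, and set against B3LYP-D3(BJ)/def2-SVP, ωB97X-D/6-311+G(d,p)//B3LYP-D3(BJ)/def2-SVP raises the barrier, counted from the separated molecules, by 6.1 kcal/mol, both in electronic energy in the gas phase. Its product side shows a reaction energy of -32.6 kcal/mol in electronic energy between the separate, relaxed molecules of the two sides at ωB97X-D/6-311+G(d,p)//B3LYP-D3(BJ)/def2-SVP in the gas phase. For the other, set against B3LYP-D3(BJ)/def2-SVP, ωB97X-D/def2-TZVP//B3LYP-D3(BJ)/def2-SVP raises the barrier, counted from the separated molecules, by 7.4 kcal/mol, both in electronic energy in the gas phase. Here the product side has a reaction energy of -32.1 kcal/mol in electronic energy between the separate, relaxed molecules of the two sides at ωB97X-D/def2-TZVP//B3LYP-D3(BJ)/def2-SVP in the gas phase.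

One level remains. Its single points return a barrier in electronic energy above the separated molecules at ωB97M-V/def2-TZVP//B3LYP-D3(BJ)/def2-SVP in the gas phase that comes to 17.9 kcal/mol. Beside that stands a reaction energy of -33.7 kcal/mol in electronic energy between the separate, relaxed molecules of the two sides at ωB97M-V/def2-TZVP//B3LYP-D3(BJ)/def2-SVP in the gas phase. When you quote a barrier for this step, quote the level with it: set against B3LYP-D3(BJ)/def2-SVP, ωB97M-V/def2-TZVP//B3LYP-D3(BJ)/def2-SVP raises the barrier, counted from the separated molecules, by 7.2 kcal/mol, both in electronic energy in the gas phase.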